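In `c1ccc(-[c:6]2[cH:8][cH:1]o[cH:2]2)cc1.FC(F)[CH:3]=[O:9]>>FC(F)[C@H:3]1[C@H:1]2O[C@H:2]([C:6](c3ccccc3)=[CH:8]2)[O:9]1`, the phenyl group sits on C6, the ring neighbour of C2, and C2 is one of the two ring carbons that react. C1, the other, bears hydrogen beside the ring oxygen, and its carbon neighbour C8 carries no substituent. On the second molecule the difluoromethyl group sits on C3, the carbonyl carbon, and O9 is the carbonyl oxygen.

Which bonds change? The new bonds are C1-C3 and C2-O9, so C3 and O9 bridge the two ends of the five-membered ring. C3-O9 drops to a single bond and C8-C6 rises to a double bond, which leaves the phenyl group on one carbon of that double bond. As drawn, from left to right, this step is a hetero-Diels-Alder reaction of a diene with a heterodienophile.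

Where was the structure found? The saddle point and the minima on both sides were optimised at B3LYP-D3(BJ)/def2-SVP, and every other level here is a single point on those geometries. At the saddle point the reacting atoms form a ring of six atoms, in the exo form, with difluoromethyl as the reference group. Three questions stay open. How high is the barrier at each level? What does the reaction energy come to? How far does each single point stand from the level of the geometry?

The barrier comes first, and with it the convention for the energies. Unless something else is named, barriers are counted from the separated molecules and given in electronic energy, in the gas phase, at B3LYP-D3(BJ)/def2-SVP. The calculation arrives at a barrier of 14.3 kcal/mol in electronic energy above the separated molecules at B3LYP-D3(BJ)/def2-SVP in the gas phase. The single points come next, one functional after another. The first of them yields a barrier of 13.4 kcal/mol in electronic energy above the separated molecules at PBE0-D3(BJ)/def2-TZVP//B3LYP-D3(BJ)/def2-SVP in the gas phase. The next one yields a barrier of 15.8 kcal/mol in electronic energy above the separated molecules at ωB97X-D/def2-SVP//B3LYP-D3(BJ)/def2-SVP in the gas phase. The last, with the same functional on another basis set, yields a barrier of 19.3 kcal/mol in electronic energy above the separated molecules at ωB97X-D/def2-TZVP//B3LYP-D3(BJ)/def2-SVP in the gas phase.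

Now the two ends of the path. For the whole step, from the two reactants to the bicyclic product, the computed value is a reaction energy that comes to -4.1 kcal/mol in electronic energy between the separate, relaxed molecules of the two sides at B3LYP-D3(BJ)/def2-SVP in the gas phase. The single points, in the same order, start with a reaction energy that comes to -8.8 kcal/mol in electronic energy between the separate, relaxed molecules of the two sides at PBE0-D3(BJ)/def2-TZVP//B3LYP-D3(BJ)/def2-SVP in the gas phase. Then comes a reaction energy that comes to -7.9 kcal/mol in electronic energy between the separate, relaxed molecules of the two sides at ωB97X-D/def2-SVP//B3LYP-D3(BJ)/def2-SVP in the gas phase. The series closes with a reaction energy that comes to -3.6 kcal/mol in electronic energy between the separate, relaxed molecules of the two sides at ωB97X-D/def2-TZVP//B3LYP-D3(BJ)/def2-SVP in the gas phase.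

How far, then, does each single point stand from the level of the geometry? Going from B3LYP-D3(BJ)/def2-SVP to PBE0-D3(BJ)/def2-TZVP//B3LYP-D3(BJ)/def2-SVP, in electronic energy in the gas phase, moves the barrier, counted from the separated molecules, by 0.9 kcal/mol: the two values count as about the same. Next in the series, going from B3LYP-D3(BJ)/def2-SVP to ωB97X-D/def2-SVP//B3LYP-D3(BJ)/def2-SVP, in electronic energy in the gas phase, raises the barrier, counted from the separated molecules, by 1.5 kcal/mol. And for the last of the three, going from B3LYP-D3(BJ)/def2-SVP to ωB97X-D/def2-TZVP//B3LYP-D3(BJ)/def2-SVP, in electronic energy in the gas phase, raises the barrier, counted from the separated molecules, by 5.0 kcal/mol.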